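`[CH3:8][OH:6].FC(F)[C:9](C1CCCC1)=[O:7]>>[CH2:8]=[O:6].FC(F)[C@@H:9](C1CCCC1)[OH:7]`

`[CH3:8][OH:6].COc1cccc([C:9](C(F)F)=[O:7])c1>>[CH2:8]=[O:6].COc1cccc([C@H:9](C(F)F)[OH:7])c1`

As drawn, from left to right, either reaction is an uncatalysed transfer of two hydrogens from an alcohol to a carbonyl group.

Both reactions share the same alcohol and the same reacting carbonyl unit. The alcohol is methanol: C8 carries H8 and is bonded to O6, and O6 carries H6. The carbonyl partner in each reaction is a ketone, in which C9 is double-bonded to O7 and carries a difluoromethyl group.

The drawn bond changes are identical in the cyclopentyl member and the 3-methoxyphenyl member. On the ketone, H8-C9 forms and H6-O7 forms. On methanol, H8-C8 breaks and O6-H6 breaks. In the same drawing, C8-O6 rises to a double bond and C9-O7 drops to a single bond.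

The one group that is changed is the second carbon substituent on C9, so it sits directly on an atom that acquires a bond to H8. In the cyclopentyl member, this substituent is a cyclopentyl group, joined to C9 through a ring carbon. In the 3-methoxyphenyl member, it is a 3-methoxyphenyl group, also joined to C9 through a ring carbon. The cyclopentyl group is a saturated ring of five carbon atoms. The 3-methoxyphenyl group is a benzene ring with a methoxy group meta to its point of attachment.

Each reaction yields formaldehyde and a secondary alcohol that keeps the difluoromethyl group and the varied group on C9.

Two barriers that lie 1.0 kcal/mol or less apart count as too close to call; the zero of both barriers is the separated molecules; all barriers here are electronic energies in the gas phase; both levels are asked on one set of geometries, optimised at B3LYP-D3(BJ)/def2-SVP.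

The barriers at B3LYP-D3(BJ)/def2-SVP are 20.1 kcal/mol for the cyclopentyl member and 22.2 kcal/mol for the 3-methoxyphenyl member, a gap of 2.1 kcal/mol with the cyclopentyl member as the lower.

At B3LYP-D3(BJ)/def2-TZVP the calculation gives 26.9 kcal/mol for the cyclopentyl member and 28.3 kcal/mol for the 3-methoxyphenyl member; the gap is 1.4 kcal/mol, and the lower barrier is the cyclopentyl member's.

The cyclopentyl member's barrier moves by +6.8 kcal/mol from B3LYP-D3(BJ)/def2-SVP to B3LYP-D3(BJ)/def2-TZVP, the 3-methoxyphenyl member's by +6.1 kcal/mol; the gap between the two, counted as the 3-methoxyphenyl member's barrier less the cyclopentyl member's, changes from +2.1 kcal/mol to +1.4 kcal/mol, by 0.7 kcal/mol.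

Across 250 counted pairs of 226 reactions in this class, by size, the median move is 5.5 kcal/mol for a barrier and 0.4 kcal/mol for a gap, and eight gaps of ten move by 0.8 kcal/mol or less; 136 of the pairs have a gap that is called at B3LYP-D3(BJ)/def2-SVP: at B3LYP-D3(BJ)/def2-TZVP the order is kept in 104 of these, turned round in none and too close to call in 32; this pair is one of those counted.

Should a further pair of this class come up, what the gap is at B3LYP-D3(BJ)/def2-SVP serves as the estimate at B3LYP-D3(BJ)/def2-TZVP, and 0.8 kcal/mol is what eight of ten keep within; the barriers themselves move at least twice as far: 5.5 kcal/mol in the median against 0.4 kcal/mol; these numbers are on the change of level alone, not on how true either level is.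

With 0.7 kcal/mol, the move of this pair's gap lies within the 0.8 kcal/mol that eight of ten keep; the pair's order holds: the cyclopentyl member has the lower barrier at B3LYP-D3(BJ)/def2-SVP and at B3LYP-D3(BJ)/def2-TZVP.

How often such an estimate holds was counted on some computed cases of the class; for further cases it may hold less often.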